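Which bonds have to be made in `CC(C)/[CH:1]=[S+:9]/[O-:6].C[C:3](C)=[CH:5]C(F)F>>CC(C)[C@H:1]1[S:9][O:6][C@H:5](C(F)F)[C:3]1(C)C`? Two new ones: C1-C3 and O6-C5. C1-S9 drops to a single bond, and C3-C5 drops to a single bond. The step drawn here, read from left to right, is a 1,3-dipolar cycloaddition of a sulfine (a thiocarbonyl oxide) to an alkene.

What can you read off the two molecules? C1 carries the isopropyl group and one hydrogen, and S9 stands between C1 and O6. C3 carries two methyl groups, and C5 carries the difluoromethyl group. The new bonds close a ring of five atoms in the product: C1, S9, O6, C5 and C3. And the saddle point? There the reacting atoms form a ring of five atoms, and the shape is exo.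

The saddle point and the minima on both sides were optimised at B3LYP-D3(BJ)/def2-SVP, and each other level you meet here is a single point on those structures. What happens to the barrier when you change the level? Which way does each shift go, and by how much? For the energies, barriers are counted from the separated molecules; unless something else is named they are given in electronic energy, in the gas phase, at B3LYP-D3(BJ)/def2-SVP.

Begin with a change of basis set alone: in electronic energy in the gas phase, the change from B3LYP-D3(BJ)/def2-SVP to B3LYP-D3(BJ)/def2-TZVP//B3LYP-D3(BJ)/def2-SVP raises the barrier, counted from the separated molecules, by 11.3 kcal/mol. Now keep that basis set and change the functional: in electronic energy in the gas phase, the change from B3LYP-D3(BJ)/def2-SVP to PBE0-D3(BJ)/def2-TZVP//B3LYP-D3(BJ)/def2-SVP raises the barrier, counted from the separated molecules, by 10.3 kcal/mol. Return to the original basis set with another functional: in electronic energy in the gas phase, the change from B3LYP-D3(BJ)/def2-SVP to ωB97X-D/def2-SVP//B3LYP-D3(BJ)/def2-SVP raises the barrier, counted from the separated molecules, by 5.2 kcal/mol. One level remains: in electronic energy in the gas phase, the change from B3LYP-D3(BJ)/def2-SVP to B3LYP/6-31G(d)//B3LYP-D3(BJ)/def2-SVP raises the barrier, counted from the separated molecules, by 13.4 kcal/mol.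

How high is each barrier, then? Start with the level that supplied the structures, where you find an 8.4 kcal/mol barrier in electronic energy above the separated molecules at B3LYP-D3(BJ)/def2-SVP in the gas phase. Next in line stands a 19.7 kcal/mol barrier in electronic energy above the separated molecules at B3LYP-D3(BJ)/def2-TZVP//B3LYP-D3(BJ)/def2-SVP in the gas phase. After that, the calculation gives an 18.7 kcal/mol barrier in electronic energy above the separated molecules at PBE0-D3(BJ)/def2-TZVP//B3LYP-D3(BJ)/def2-SVP in the gas phase. Then comes a 13.6 kcal/mol barrier in electronic energy above the separated molecules at ωB97X-D/def2-SVP//B3LYP-D3(BJ)/def2-SVP in the gas phase, and the series closes with a 21.8 kcal/mol barrier in electronic energy above the separated molecules at B3LYP/6-31G(d)//B3LYP-D3(BJ)/def2-SVP in the gas phase.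

Now look at the two ends of the step, taking the levels in the same order. The level of the structures yields a reaction energy of -40.7 kcal/mol in electronic energy between the separate, relaxed molecules of the two sides at B3LYP-D3(BJ)/def2-SVP in the gas phase. Next you have a reaction energy of -20.9 kcal/mol in electronic energy between the separate, relaxed molecules of the two sides at B3LYP-D3(BJ)/def2-TZVP//B3LYP-D3(BJ)/def2-SVP in the gas phase. The third entry is a reaction energy of -29.7 kcal/mol in electronic energy between the separate, relaxed molecules of the two sides at PBE0-D3(BJ)/def2-TZVP//B3LYP-D3(BJ)/def2-SVP in the gas phase. Then you reach a reaction energy of -46.5 kcal/mol in electronic energy between the separate, relaxed molecules of the two sides at ωB97X-D/def2-SVP//B3LYP-D3(BJ)/def2-SVP in the gas phase, and the series closes with a reaction energy of -26.7 kcal/mol in electronic energy between the separate, relaxed molecules of the two sides at B3LYP/6-31G(d)//B3LYP-D3(BJ)/def2-SVP in the gas phase.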